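The question is which bonds change between the labelled atoms in the step `N#C[C:6]1=[CH:9][CH2:7][CH2:5]1>>N#C[C:6]([CH:9]=[CH2:7])=[CH2:5]`, and what each reacting atom bears.

The one substituent on the ring is a cyano group, and it sits on C6, a reacting atom; C9, its partner in the double bond, bears one hydrogen, and the two remaining ring atoms, C7 and C5, are methylene groups. As drawn, from left to right, this step is an electrocyclic ring opening of a cyclobutene.

The reactant, `N#C[C:6]1=[CH:9][CH2:7][CH2:5]1`, has a ring of four carbon atoms. Going round it, C6 is joined to C9 by the double bond, C9 to C7 by a single bond, C7 to C5 by a single bond, and C5 to C6 by a single bond. The same atoms stand on both sides of the step, and every hydrogen stays on its carbon. The bond that breaks is C7-C5, the single bond between the two methylene carbons, and it lies across the ring from C9-C6. That is the one bond lost between the drawn structures, and it opens the ring. The other three changes are changes of order along bonds already present. C9-C6 drops to a single bond. C7-C9 rises to a double bond, and C6-C5 rises to a double bond. The cyano group stays attached to C6, and its triple bond stands as drawn on both sides.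

The product, `[CH2:7]=[CH:9][C:6](=[CH2:5])C#N`, is an open-chain diene with its two new double bonds at C7-C9 and C6-C5: C5 and C7 are now methylene ends, C9 bears its hydrogen, and C6 bears the cyano group.

Gas phase, electronic energies, barriers from the reactant at its lowest located minimum; the geometries come from B3LYP-D3(BJ)/def2-SVP. This step's barrier reads 35.7 kcal/mol at B3LYP-D3(BJ)/def2-SVP and 33.4 kcal/mol at B3LYP-D3(BJ)/def2-TZVP, a move by -2.3 kcal/mol. Eight of ten of the 208 steps of its class computed alike show a move between -2.4 kcal/mol and -1.6 kcal/mol, with a median of -2.1 kcal/mol: this step lies inside that span. What to allow for on a next step of this class computed alike: 0.5 kcal/mol around the barrier at B3LYP-D3(BJ)/def2-SVP with the class's median added, as in eight of ten or more of these steps. This step's own sum, 33.6 kcal/mol, misses its barrier at B3LYP-D3(BJ)/def2-TZVP by 0.2 kcal/mol: within the allowance.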